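What could the forecaster see, and what not? It had the structures and the list of bonds that change, and it had no number from the calculation. The reaction as drawn is `[O:4]([CH2:8][CH:10]=[CH2:3])[c:9]1[cH:7][c:6](c(cc1)NCc1ccccc1)[N+](=O)[O-]>>[O-][N+](=O)[C:6]1[C@@H:7]([CH2:3][CH:10]=[CH2:8])[C:9](=[O:4])C=CC=1NCc1ccccc1`.

The drawing shows a Claisen shift of an allyl aryl ether.

Which atoms take part? In the reactant, O4 joins the ring carbon C9 to the chain C8, C10, C3, with the double bond between C10 and C3. C7 is the ring carbon between C9 and C6. C6 bears the nitro group, and the ring carbon next to C6 bears the benzylamino group. C3-C7 forms and C8-O4 breaks. O4-C9 becomes a double bond, C10-C8 rises to a double bond, and C3-C10 drops to a single bond. C9-C7 and C6-C7 drop to single bonds. In the product, C7 is a saturated ring carbon carrying the allyl group.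

How high should the barrier be? The forecaster reasoned that the ring should lose its aromatic character in this step, and that this should push the barrier up. It argued that the amino group para to the oxygen should help the carbon-oxygen bond ionise slightly. It expected the nitroenamine unit of the product to offset part of the lost aromatic character. It mistakenly took the push-pull conjugation of the reactant to be lost, though the amino and nitro groups stay conjugated in the product, and it expected that supposed loss to work against these effects. The forecaster concluded that the net barrier should sit a little under that of the parent allyl aryl ether.

What should the transition state look like? The forecaster pictured it as somewhat dissociative. It reasoned that the ring should make the transition state late. It expected C8-O4 to be strongly stretched and C3-C7 to be long. It expected C3-C7 to be slightly longer than C8-O4.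

How high is the barrier, then? The scale is gas-phase electronic energy, from the minimum at the start of the path. OrbMol v2 (a neural network potential) yielded both geometries and energies. The step as drawn carries a 3.9 kcal/mol reaction energy, from the first minimum to the last. For the climb, the calculation finds a 34.7 kcal/mol barrier. The blind guess of 36.0 kcal/mol for the barrier came out 1.3 kcal/mol too high. The path started from a single initial conformer.

Now the bonds at the saddle point. Wiberg bond orders come from GFN2-xTB. The allyl chain shows a C10-C8 bond order of 1.46 at the saddle and a C3-C10 bond order of 1.47. Around the ring and its oxygen stand a C9-C7 bond order of 1.23, a C6-C7 bond order of 1.21 and an O4-C9 bond order of 1.42. The forming and breaking bonds carry a C3-C7 bond order of 0.36 and a C8-O4 bond order of 0.36.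

What of the length of the breaking bond? The optimised reactant has a C8-O4 separation of 1.43 Å at the path's reactant end, and the saddle point has C8-O4 of length 2.02 Å at the saddle point. The forecast of 2.15 Å for C8-O4 turned out 0.13 Å too long.

One question remains: the bond that forms. The product has C3-C7 measuring 1.56 Å at the end of the path, and the saddle point has C3-C7 at 2.14 Å at the transition state. The forecast of 2.30 Å for C3-C7 ended up 0.16 Å too long. The potential aims to copy ωB97M-V/def2-TZVPD. To agree with DFT on steps of this kind, the energy of the saddle point was lowered by three tenths of a kcal/mol.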